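Let us put the structures on the board and begin where the forecaster began. On seeing `[H]/N=[C:4](\[NH2:7])[N:2](O)[C:8]#N` beside `N=[C:4]=[N:2]O` and `N#[C:8][NH2:7]`, the forecaster pictured a cyano group handed from one nitrogen to another while the skeleton beneath it comes apart. The forecaster reasoned that the lone pair on N7 attacks the cyano carbon C8. It reasoned that the lone pair left on N2 should push into the bond to C4, and that C4 should let go of N7 in turn. The forecaster thought that the hydroxyl group would make N2 a poorer partner for C8 than the amino nitrogen. To the forecaster a four-centre transfer of this kind should be costly, because the incoming nitrogen would have to reach C8 while the departing nitrogen is still attached. The forecaster argued that C8 would be bent and bound to one partner too many at that point, and it reasoned toward its barrier from that cost. For the geometry, the forecaster expected an almost symmetric exchange at C8, with the breaking bond stretched and the forming bond expected to be somewhat the shorter of the two. The forecaster concluded that the transition state should be central, since it thought making and breaking at C8 would be about equally advanced.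

Now what we can read off the drawing ourselves. Here is the labelled reaction: `[H]/N=[C:4](\[NH2:7])[N:2](O)[C:8]#N>>N=[C:4]=[N:2]O.N#[C:8][NH2:7]`. In the reactant, C4 carries the amino nitrogen N7 and the hydroxylated nitrogen N2, and N2 carries the cyano carbon C8. Between reactant and products, N7-C8 forms, N2-C8 breaks and C4-N7 breaks. The four atoms C4, N7, C8 and N2 make up the four-membered ring of the transition state.

We turn to the geometry of that ring. The calculation gives lengths of 1.53 Å for N7-C8 and 1.51 Å for N2-C8 and 1.92 Å for C4-N7 at the transition state. On the two bonds at C8: N7-C8 at the transition state, 1.53 Å, and N2-C8, 1.51 Å, are about the same. Setting the cyano bond against the amidine bond: N2-C8 at the transition state, 1.51 Å, is shorter than C4-N7, 1.92 Å.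

Lengths alone do not tell us how much bonding is there, so we ask for bond orders. A word on definitions: charges are IAO charges and bond orders are Wiberg bond orders in the IAO basis, at B3LYP-D3(BJ)/def2-SVP on the data set's geometries. Around C8 the calculation gives a bond order of 0.78 for N7-C8 at the transition state and a bond order of 0.76 for N2-C8. At C4 it gives a bond order of 0.46 for C4-N7 and a bond order of 1.37 for N2-C4. On how far each bond at C8 has come: N7-C8 has made 64% of its change in bond order, and N2-C8 has made 30% of its change in bond order. By this measure, making at C8 is ahead of breaking, whereas the forecaster had expected the two to be about equally advanced. For the third bond, C4-N7 has made 57% of its change in bond order. Over the ring as a whole, the three forming and breaking bonds have made 50% of their change in bond order on average. The charges at the two partners of the new bond come out as a charge of -0.43 e on N7 and a charge of 0.18 e on C8.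

What does this four-membered ring cost? Our convention for that question: barriers are counted from the reactant as the data set optimised it on its own; unless something else is named they are given in electronic energy, in the gas phase, at B3LYP-D3/TZVP. The energies are the RGD1 data set's own, at B3LYP-D3/TZVP; the set assigned the saddle point to this reaction with a trained classifier and reports no path followed from it at a DFT level; bond orders and charges are ours, at B3LYP-D3(BJ)/def2-SVP on the data set's geometries. The calculation gives a barrier of 65.9 kcal/mol in electronic energy at B3LYP-D3/TZVP in the gas phase (above the reactant as the data set optimised it on its own). For the two sides set against each other it gives a 20.9 kcal/mol reaction energy in electronic energy at B3LYP-D3/TZVP in the gas phase (between the molecules of the two sides, each as the data set optimised it on its own). For the way back it gives a reverse barrier in electronic energy at B3LYP-D3/TZVP in the gas phase (above the separate products, each as the data set optimised it on its own) that comes to 44.9 kcal/mol.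

Now we go down the board item by item. On the height of the barrier: the blind forecast of 39.0 kcal/mol for the barrier in electronic energy at B3LYP-D3/TZVP in the gas phase (above the reactant as the data set optimised it on its own) was 26.9 kcal/mol too low. On the new bond at C8: the blind forecast of 1.70 Å for N7-C8 at the transition state was 0.17 Å too long. On the bond that C8 gives up: the forecast of 1.78 Å for N2-C8 was 0.27 Å too long. On the position of the saddle point: the blind forecast that the transition state would be central holds: this is a central transition state.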